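I read the groups off the drawing, `CC(=O)[N-:4]/[N+:3](C)=[N:7]/C.N#CC[CH:1]=[CH2:8]>>CC(=O)[N:4]1[N:3](C)[N:7](C)[C@@H:1](CC#N)[CH2:8]1`. N4 carries the acetyl group and a formal negative charge. N3, next to it, carries a methyl group and a formal positive charge. N7 carries a methyl group too. On the alkene, C1 bears the cyanomethyl group and C8 is a bare methylene end. The step drawn here, read from left to right, is a 1,3-dipolar cycloaddition of an azimine to an alkene. N7-C1 forms and N4-C8 forms. N7-N3 drops to a single bond, and C1-C8 drops to a single bond. The product is drawn with a five-membered ring. The transition state I am asking about has the endo shape.

Now the forecast. From the structures one would expect the acetyl group to spread the charge on N4 and leave the dipole less reactive. The forecaster reasoned that this would raise the barrier somewhat. The forecaster judged the cyanomethyl group only weakly electron-withdrawing through one saturated carbon. The alkene should behave like an unactivated terminal olefin. For the energy of the whole step, the forecaster thought the acetyl conjugation with N4 would be partly lost. The two adjacent nitrogen-nitrogen single bonds of the ring should temper the energy released. The forecaster expected a clearly downhill step but no huge release.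

I fix my convention now: energies are given in electronic energy at ωB97M-V/def2-TZVP//B3LYP-D3(BJ)/def2-SVP in the gas phase and a barrier is counted from the separated molecules, unless something else is named. The calculation finds a barrier that comes to 13.3 kcal/mol above the separated molecules, in electronic energy at ωB97M-V/def2-TZVP//B3LYP-D3(BJ)/def2-SVP in the gas phase. The blind forecast of 17.0 kcal/mol for the barrier in electronic energy above the separated molecules at ωB97M-V/def2-TZVP//B3LYP-D3(BJ)/def2-SVP in the gas phase was 3.7 kcal/mol too high.

I keep the same zero and change the kind of energy. Zero-point energy comes first, and I write down a barrier that comes to 15.2 kcal/mol above the separated molecules, in electronic energy with zero-point energy at ωB97M-V/def2-TZVP//B3LYP-D3(BJ)/def2-SVP in the gas phase. The enthalpy of activation is the heat content of the saddle point minus that of the starting molecules: electronic energy plus zero-point and thermal energy plus the pressure-volume term. For that kind I note a barrier that comes to 14.3 kcal/mol above the separated molecules, in enthalpy at ωB97M-V/def2-TZVP//B3LYP-D3(BJ)/def2-SVP in the gas phase. Free energy is the next kind, and I get a barrier that comes to 29.3 kcal/mol above the separated molecules, in free energy (harmonic, 1 atm) at ωB97M-V/def2-TZVP//B3LYP-D3(BJ)/def2-SVP in the gas phase. Changing the treatment of the low modes takes me to a barrier that comes to 29.5 kcal/mol above the separated molecules, in free energy (low modes after Grimme, 1 atm) at ωB97M-V/def2-TZVP//B3LYP-D3(BJ)/def2-SVP in the gas phase. The standard state is my final switch. It leads to a barrier that comes to 27.4 kcal/mol above the separated molecules, in free energy (harmonic, 1 M) at ωB97M-V/def2-TZVP//B3LYP-D3(BJ)/def2-SVP in the gas phase. With the low modes treated the other way, I have a barrier that comes to 27.6 kcal/mol above the separated molecules, in free energy (low modes after Grimme, 1 M) at ωB97M-V/def2-TZVP//B3LYP-D3(BJ)/def2-SVP in the gas phase.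

Now I move the zero to the complex of the two partners. From there the computed climb is a barrier that comes to 23.9 kcal/mol above the complex of the two partners, in electronic energy at ωB97M-V/def2-TZVP//B3LYP-D3(BJ)/def2-SVP in the gas phase. Beside it I set a barrier that comes to 28.0 kcal/mol above the complex of the two partners, in free energy (harmonic, 1 M) at ωB97M-V/def2-TZVP//B3LYP-D3(BJ)/def2-SVP in the gas phase. For the distance between the two zeros, counted from the complex of the two partners the barrier in electronic energy at B3LYP-D3(BJ)/def2-SVP in the gas phase is 13.4 kcal/mol higher than counted from the separated molecules. The depth of the complex is no sharp number here: in a double-zeta basis close partners borrow each other's basis functions, and that lowers both the complex and the transition state by a few kcal/mol against the separated molecules.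

I am done with the starting point. Where does the step lead? I record a reaction energy that comes to -50.8 kcal/mol between the separate, relaxed molecules of the two sides, in electronic energy at ωB97M-V/def2-TZVP//B3LYP-D3(BJ)/def2-SVP in the gas phase. On the energy of the whole step, the blind forecast of -28.0 kcal/mol for the reaction energy in electronic energy between the separate, relaxed molecules of the two sides at ωB97M-V/def2-TZVP//B3LYP-D3(BJ)/def2-SVP in the gas phase was 22.8 kcal/mol too high. Along the path I note a reaction energy that comes to -24.9 kcal/mol between the minima at the two ends of the path, in electronic energy at ωB97M-V/def2-TZVP//B3LYP-D3(BJ)/def2-SVP in the gas phase. I also write a reaction energy that comes to -22.2 kcal/mol between the minima at the two ends of the path, in electronic energy at B3LYP-D3(BJ)/def2-SVP in the gas phase.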